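Notes to self on the fragmentation of `O=CC(O)C(=O)O`, labelled `O=[CH:4][CH:1](O)[C:8](=O)[OH:6]`. Start with what sits where. C1 is the middle carbon: it bears a hydroxyl group and is joined to two carbonyl carbons. One of these is C4, the aldehyde carbon, with its own doubly bonded oxygen and one hydrogen. The other one is C8, the acid carbon, with a carbonyl oxygen and the hydroxyl oxygen O6. The products are `O=[C:8]=[CH:1]O` and `O=[CH:4][OH:6]`. Reading one side against the other: C4-O6 forms, C1-C4 breaks, C8-O6 breaks. The hydroxyl group of the acid therefore ends up on the aldehyde carbon, and the carbon chain is cut between C1 and C4. The reacting atoms C1, C4, O6 and C8 form a ring of four atoms in the transition state. C1-C8 is drawn single in the reactant and double in the ketene product, so C1-C8 rises to a double bond.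

What would one expect from the structures alone? The forecaster reasoned that a four-center ring gives poor overlap and that nothing outside the molecule helps, so it expected a high barrier. It thought the carbonyl groups on C4 and C8 would take up partial charge and should keep the cost below that of a plain homolysis. On the sequence, the forecaster pictured O6 as the attacking atom and C4 as the atom attacked, so the new bond should build up while C4 pyramidalizes. Only then, it reasoned, would the chain be expelled and the old bond of O6 stretch. It therefore expected an addition-like phase and then a fragmentation phase within one transition state. The forecaster judged that a ring with one partly made and two partly broken bonds should put the transition state midway.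

Two conventions for what comes next. On energies: unless something else is named, an energy here is an electronic energy at B3LYP-D3(BJ)/def2-SVP in the gas phase, and a barrier is counted from the minimum at the reactant end of the path. On bonds: by bond order is meant the Wiberg bond order in the IAO basis.

Now along the path, from the reactant end. The thing to look at is how O6 stands between its old partner C8 and its new partner C4, and whether the chain bond is still whole. The calculation gives this starting position: 1% into the stretch of the path in which the bonds change, the electronic energy at B3LYP-D3(BJ)/def2-SVP in the gas phase stands at 18.8 kcal/mol above the minimum at the reactant end of the path; C4-O6 is 2.13 Å long (bond order 0.09), C1-C4 is 1.55 Å long (0.93), C8-O6 is 1.39 Å long (1.00).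

Where is the top? By the calculation, the transition state comes at 54% of the stretch of the path in which the bonds change. On that placement, the blind forecast that the transition state would be central holds: judged by how far the bond changes have come, the transition state is central. The height of the climb comes out as a barrier of 61.3 kcal/mol in electronic energy above the minimum at the reactant end of the path at B3LYP-D3(BJ)/def2-SVP in the gas phase. A second treatment on the same geometry gives a barrier of 60.3 kcal/mol in electronic energy above the minimum at the reactant end of the path at ωB97M-V/def2-TZVP//B3LYP-D3(BJ)/def2-SVP in the gas phase. On the height, the blind forecast of 60.0 kcal/mol for the barrier in electronic energy above the minimum at the reactant end of the path at B3LYP-D3(BJ)/def2-SVP in the gas phase came out 1.3 kcal/mol too low, which counts as a hit.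

Beyond the top, the bond to watch is the chain bond, next to the two bonds of O6. On the product side of the saddle the calculation finds the following position: 75% into the stretch of the path in which the bonds change, the electronic energy at B3LYP-D3(BJ)/def2-SVP in the gas phase stands at 52.2 kcal/mol above the minimum at the reactant end of the path; C4-O6 is 1.39 Å long (bond order 0.98), C1-C4 is 2.00 Å long (0.34), C8-O6 is 2.55 Å long (0.01).

Do the three bonds change as a group or in sequence? For the chain bond against the new bond, along the path C1-C4 lags behind C4-O6. Against the old bond of O6 the calculation says likewise that along the path C1-C4 lags behind C8-O6. For the two bonds of O6 themselves, the blind forecast that C4-O6 would change before C8-O6 along the path stays open: the calculation does not settle it. On the number of phases, the forecast that the path would run in two stages does not hold: the path has a single stage.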